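The question is what the step `[N-:8]=[N+:2]=[O:6].CC(C)O[CH:1]=[C:9](C)C>>CC(C)O[C@H:1]1[N:8]=[N:2][O:6][C:9]1(C)C` does to its atoms, and where this step stands within its class.

C1 of the alkene `CC(C)O[CH:1]=[C:9](C)C` bears one hydrogen and, through an oxygen, an isopropyl group; C9, its partner across the double bond, bears two methyl groups. In `[N-:8]=[N+:2]=[O:6]` the chain runs N8, N2, O6, with a negative formal charge on N8 and a positive one on N2.

As drawn, from left to right, this step is a 1,3-dipolar cycloaddition of nitrous oxide to an alkene.

The product `CC(C)O[C@H:1]1[N:8]=[N:2][O:6][C:9]1(C)C` is one molecule with no formal charges, and its ring of five atoms holds C1, N8, N2, O6 and C9. Two bonds form: O6-C9 joins the oxygen end of nitrous oxide to the carbon with the two methyl groups, and N8-C1 joins the nitrogen end to the carbon with the isopropyl ether oxygen. C9-C1 drops to a single bond, and O6-N2 drops to a single bond. No atom leaves its partner on the product side. C1 carries N8, its hydrogen and the ether oxygen, and it is drawn with a defined configuration. C9 carries O6 and the two methyl groups.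

Reaction energies are differences between the separate, relaxed molecules of the two sides; the comparison is of electronic energies in the gas phase; one set of geometries, optimised at B3LYP-D3(BJ)/def2-SVP, serves both levels.

At M06-2X/def2-TZVP this step's reaction energy is -10.8 kcal/mol; at ωB97M-V/def2-TZVP it is -13.8 kcal/mol, a shift of -3.0 kcal/mol.

For this class (152 counted steps), the median shift is -2.5 kcal/mol and eight of ten fall between -3.0 kcal/mol and -1.8 kcal/mol; this step, one of those counted, lies at the lower end of that span.

As to a further step of the class, the class's rule gives that step's reaction energy at ωB97M-V/def2-TZVP as the one at M06-2X/def2-TZVP less 2.5 kcal/mol, allowing 0.7 kcal/mol (how far that span reaches from its median); the margin tells how well the one level can stand in for the other in this class, not how accurate either is.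

For this step the rule yields -10.8 kcal/mol less 2.5 kcal/mol, that is -13.3 kcal/mol, where ωB97M-V/def2-TZVP gives -13.8 kcal/mol; the difference, 0.5 kcal/mol, is inside the margin.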